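Take a look at the step on the board: `c1ccc(C[N+:8]([CH-:2][CH:9]=[CH2:5])=[CH2:3])cc1>>c1ccc(C[N:8]2[CH:2]=[CH:9][CH2:5][CH2:3]2)cc1`. As drawn, from left to right, this step is a 1,5-electrocyclisation of a C-vinyl azomethine ylide.

C3-C5 is the one bond that has to be made, and you will find no bond that has to be broken outright. What else has to change? N8-C3 drops to a single bond, C9-C5 drops to a single bond, and C2-C9 rises to a double bond.

Now read the reactant along its chain. What does N8 hold? It carries the formal positive charge and has three neighbours: the benzyl group, C3 through a double bond, and C2 through a single bond. C2 is the next atom along, and it carries the formal negative charge and one hydrogen. From C2 the chain runs on to C9, which bears one hydrogen and is joined by a double bond to C5.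

What sits at the two carbons that have to meet? C3 bears two hydrogens and C5 bears two hydrogens, and neither carries any other group: both are plain methylene ends. You can see them as the two ends of a chain of five atoms, C3, N8, C2, C9 and C5, with the benzyl group hanging from N8 as the only substituent on that chain.

What is new in the product? C3-C5 closes a five-membered ring of N8 and four carbons, with its double bond between C2 and C9. N8 keeps the benzyl group and has no formal charge, and C3 and C5 are now methylene groups of the ring.

Geometries from B3LYP-D3(BJ)/def2-SVP; on them electronic energies in the gas phase, barriers from the reactant at its lowest located minimum. 11.7 kcal/mol at B3LYP-D3(BJ)/def2-SVP, 12.4 kcal/mol at B3LYP-D3(BJ)/def2-TZVP: this step's barrier moves by +0.7 kcal/mol between the two. That move has a median of +0.5 kcal/mol in its class (93 steps computed alike) and runs from +0.3 kcal/mol to +1.0 kcal/mol in eight of ten: this step lies inside that span. Between B3LYP-D3(BJ)/def2-SVP and B3LYP-D3(BJ)/def2-TZVP the class's median move is small, +0.5 kcal/mol: on a next step of this class computed alike it is the allowance that counts: 0.5 kcal/mol around the barrier at B3LYP-D3(BJ)/def2-SVP with the median added, as in eight of ten or more of these steps. On this step itself 11.7 kcal/mol with the median added gives 12.2 kcal/mol, 0.2 kcal/mol from the 12.4 kcal/mol at B3LYP-D3(BJ)/def2-TZVP: within that allowance; without the median added the miss is 0.7 kcal/mol; this step is itself among the 93 steps counted.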